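In `CCOC(=O)C[C@@:4]1([Cl:2])[N:3]=[N:8]1>>CCOC(=O)C[C:4][Cl:2].[N:3]#[N:8]` two bonds have to break, C4-N3 and C4-N8, and N3-N8 rises from a double to a triple bond. As drawn, from left to right, this step is a loss of dinitrogen from a diazirine to a carbene.

What is the reactant? Its ring has three atoms, C4, N3 and N8. C4 is the one carbon of the ring, and N3 and N8 are joined to each other by the double bond. Each nitrogen carries its two ring bonds and no substituent. The molecule is neutral, with no formal charge on any atom.

What sits at C4 beyond the ring? C4 carries two substituents, Cl2 and a methylene carbon, and with the two ring bonds that makes four bonds in all. The methylene carbon leads on to the carbonyl carbon of an ethyl ester group, and the ester group stands one carbon away from C4.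

Which parts stay as they are? The methylene carbon stays bonded to C4, and the ester group is drawn the same on both sides of the arrow.

What comes out? One molecule gives two, and the ring is gone. N3 and N8 leave as dinitrogen, bonded to each other alone. C4 now bears two substituents, Cl2 and the methylene carbon, and is the carbene centre, with two bonds drawn in place of four. Neither product carries a formal charge.

Electronic energies in the gas phase, barriers from the reactant at its lowest located minimum; both levels on geometries from B3LYP-D3(BJ)/def2-SVP.

This step's barrier reads 34.4 kcal/mol at B3LYP-D3(BJ)/def2-SVP and 29.9 kcal/mol at B3LYP-D3(BJ)/def2-TZVP, a move by -4.5 kcal/mol. In its class, 53 steps computed alike, the same change comes to -4.3 kcal/mol in the median and to between -5.3 kcal/mol and -3.4 kcal/mol in eight of ten: this step lies inside that span. Add the class's median to a barrier at B3LYP-D3(BJ)/def2-SVP: in eight of ten or more of these steps the sum lay within 1.0 kcal/mol of the barrier at B3LYP-D3(BJ)/def2-TZVP; on a next step of the class allow for as much. For this step too the sum came within the allowance: 30.1 kcal/mol, 0.2 kcal/mol from its barrier at B3LYP-D3(BJ)/def2-TZVP; taken as it is, the barrier at B3LYP-D3(BJ)/def2-SVP misses that at B3LYP-D3(BJ)/def2-TZVP by 4.5 kcal/mol; this step is one of the 53 steps counted.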